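`COC[C:8]#[N+:1][S-:2].CC(C)(C)[C:5]#[CH:4]`

A methoxymethyl group sits on C8 and a tert-butyl group sits on C5 in `COC[C:8]#[N+:1][S-:2].CC(C)(C)[C:5]#[CH:4]>>COC[c:8]1[n:1][s:2][c:5](C(C)(C)C)[cH:4]1`.

As drawn, from left to right, this step is a 1,3-dipolar cycloaddition of a nitrile sulfide to an alkyne.

What does the nitrile sulfide bring? In `COC[C:8]#[N+:1][S-:2]` the reacting atoms form the chain C8, N1, S2, with a triple bond drawn from C8 to N1 and a single bond drawn from N1 to S2. N1 carries the formal positive charge and S2 the formal negative charge. S2 is the terminal atom of the chain and has N1 as its one neighbour. On its other side C8 is bonded to the methylene carbon of the methoxymethyl group, and that carbon leads to the ether oxygen, which ends in a methyl group.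

What does the alkyne bring? In `[CH:4]#[C:5]C(C)(C)C` a triple bond joins C4 and C5. C4 is the terminal carbon and bears one hydrogen. C5 bears the quaternary carbon of the tert-butyl group, with its three methyl groups. The two ends of this triple bond therefore carry different groups.

Which atoms become bonded? Two bonds form. C8-C4 forms, joining the nitrile carbon to the alkyne carbon that bears the hydrogen. S2-C5 forms, joining the terminal sulfur to the alkyne carbon that bears the tert-butyl group.

What becomes of the two triple bonds? No bond breaks. C8-N1 and C4-C5, each drawn triple in its reactant, both remain as bonds of the new ring, and the nitrogen-sulfur bond stays in place.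

What is new in the product? The product `COCc1cc(C(C)(C)C)sn1` is an isothiazole, a five-membered ring of three carbons, one nitrogen and one sulfur, drawn without formal charges. The methoxymethyl group and the tert-butyl group stand on two ring carbons, and the ring carbon between them bears the hydrogen.

Counted from the separated molecules; in this class two molecules meet at the saddle point; all at B3LYP-D3(BJ)/def2-SVP, geometries and harmonic frequencies too, as ideal gases at 298.15 K and 1 atm each.

A Gibbs free energy of activation adds to the electronic barrier the changes in zero-point energy, thermal enthalpy and, times minus the temperature, entropy.

A correction of +12.6 kcal/mol leads from 2.6 kcal/mol in electronic energy to 15.2 kcal/mol in free energy.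

Two molecules become one unit at the saddle point, so free motion turns into vibration: the entropy term alone comes to +12.3 kcal/mol.

337 reactions of the class are counted: their median correction is +12.0 kcal/mol, and four of five run from +10.6 kcal/mol to +13.8 kcal/mol; here it lies inside that range.

Adding 12.0 kcal/mol to the electronic barrier of each of these reactions gave the one in free energy to within 1.8 kcal/mol in at least four cases in five: the margin to keep.

Here: 2.6 kcal/mol plus 12.0 kcal/mol makes 14.6 kcal/mol, against 15.2 kcal/mol computed: 0.6 kcal/mol apart, inside the margin.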